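`C=CC[N+:7](=[CH2:5])[O-:3].C/[CH:1]=[CH:9]/C>>C=CC[N:7]1[CH2:5][C@@H:1](C)[C@H:9](C)[O:3]1`

`C=CC[N+:7](=[CH2:5])[O-:3].C/[CH:1]=[CH:9]/C(F)(F)F>>C=CC[N:7]1[CH2:5][C@@H:1](C)[C@H:9](C(F)(F)F)[O:3]1`

Read from left to right, both reactions drawn here are of one class: each is a 1,3-dipolar cycloaddition of a nitrone to an alkene.

The single change between the two structures stands on C9: the methyl member has a methyl group there, and the trifluoromethyl member has a trifluoromethyl group, three fluorines in place of three hydrogens. Everything else is drawn alike. The nitrone is the same molecule in both: N7 carries a positive charge and an allyl group, is double-bonded to the methylene carbon C5, and holds O3, which carries the negative charge. The alkene partner is a trans alkene, C1 double-bonded to C9, with a methyl group on C1 in both members. Two bonds form in each reaction: C5-C1 at the methylene end of the nitrone, and O3-C9 at its oxygen end. C5-N7 drops to a single bond and C1-C9 drops to a single bond. The changed group sits directly on a reacting atom, the alkene carbon that takes the new bond to O3. The double bond of the allyl group stays as drawn. Each product is a neutral saturated ring of five atoms, N7, C5, C1, C9 and O3, with the allyl group on N7, a methyl group on C1, and on C9 the group of its member.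

At 1.0 kcal/mol or less a gap counts as too close to call; for either member a barrier is the height above the separated molecules; both kinds of energy are computed on one set of geometries, optimised at B3LYP-D3(BJ)/def2-SVP, with the harmonic frequencies from there; every barrier below is computed at B3LYP-D3(BJ)/def2-SVP in the gas phase; 298.15 K and 1 atm, ideal gas, are the conditions of the free energies; at the saddle point the two molecules move as one: of two molecules' translation and rotation only one molecule's is left, and the free energy counts that loss where the electronic energy does not. In electronic energy, the methyl member has a barrier of 9.6 kcal/mol and the trifluoromethyl member one of 6.2 kcal/mol, a gap of 3.4 kcal/mol with the trifluoromethyl member as the lower. The barriers in free energy are 23.7 kcal/mol for the methyl member and 21.2 kcal/mol for the trifluoromethyl member; the trifluoromethyl member's is the lower by 2.5 kcal/mol. The barriers move by +14.1 kcal/mol for the methyl member and by +15.0 kcal/mol for the trifluoromethyl member between electronic energy and free energy: the gap (the trifluoromethyl member's barrier less the methyl member's) goes from -3.4 kcal/mol to -2.5 kcal/mol and so moves by 0.9 kcal/mol. With 211 pairs of 286 reactions of this class counted, the sizes of the moves have these medians: 14.6 kcal/mol for a barrier, 0.5 kcal/mol for a gap; for eight of ten gaps the move is 0.8 kcal/mol or less; the order that is called in electronic energy, in 136 pairs, stands in free energy in 116, is turned round in none and is too close to call in 20; the count takes in this pair too. Where a further pair of the class comes in, the gap in electronic energy carries over to free energy as it is, within 0.8 kcal/mol in eight cases of ten; against a gap's 0.5 kcal/mol, a barrier's own median move is 14.6 kcal/mol: twice as much or more; how true the harmonic treatment is lies outside these numbers. For this pair the gap's move is 0.9 kcal/mol: beyond the 0.8 kcal/mol that covers eight cases of ten; the trifluoromethyl member has the lower barrier in electronic energy and in free energy alike: the order holds.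

How often such an estimate holds was counted on some computed cases of the class; for further cases it may hold less often.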